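The forecaster saw the structures, the bonds that change, the level and the medium. It saw no number of the calculation. I start where it started, from the drawing: `C=CC[N+:2](=[CH2:3])[O-:9].COB(OC)[CH:7]=[CH2:4]>>C=CC[N:2]1[CH2:3][CH2:4][C@H:7](B(OC)OC)[O:9]1`. The step drawn here, read from left to right, is a 1,3-dipolar cycloaddition of a nitrone to an alkene. Partner A is `C=CC[N+:2](=[CH2:3])[O-:9]`, which bears N2, C3 and O9, and partner B is `[CH2:4]=[CH:7]B(OC)OC`, which bears C4 and C7.

I read the drawing atom by atom. N2 carries an allyl group and stands between C3 and O9. C3 is a bare methylene end. N2 bears the formal positive charge and O9 the formal negative charge. In partner B, C4 is the methylene end of the double bond. C7 is the other alkene carbon, and it holds boron with its two methoxy groups. Two bonds form: C3-C4 and O9-C7. C3-N2 drops to a single bond. C4-C7 drops to a single bond. The product has a five-membered ring of N2, C3, C4, C7 and O9. The allyl group stays on N2, and the boron group stays on C7.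

Now the forecaster's reasoning. The forecaster thought that the unsubstituted nitrone carbon would be open to attack. It reasoned that the methoxy groups would partly quench the empty boron orbital. It judged that boron would then be a weak acceptor. The forecaster reasoned that the carbon-carbon contact would carry the orbital overlap, and that the oxygen-carbon contact would trail it. It guessed one length for each forming bond on those grounds. The forecaster pictured a central transition state of an ordinary kind. The forecaster assumed that an unactivated terminal alkene with a simple nitrone would set the reference height. It expected the weak acceptor and the open carbon to bring that height down somewhat. It guessed one figure for the free-energy barrier.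

I turn to the calculation. The path runs in one stage. I look at the saddle point, which shows a C3-C4 distance of 2.06 Å at the transition state. The forecast of 2.12 Å for C3-C4 proved 0.06 Å too long, which counts as a hit. At the oxygen end, the optimised structure has an O9-C7 distance of 2.27 Å. The forecast of 2.40 Å for O9-C7 proved 0.13 Å too long, which counts as a hit. The finished ring has a C3-C4 distance of 1.54 Å at the product end of the path and an O9-C7 distance of 1.49 Å.

Bond orders are Wiberg bond orders in the IAO basis and charges are IAO charges, at B3LYP-D3(BJ)/def2-SVP. With that settled, how far have the bonds come? The saddle point carries C3-C4 with a bond order of 0.47 at the transition state and O9-C7 with a bond order of 0.27. Among the bonds already drawn, I find C3-N2 with a bond order of 1.33, C4-C7 with a bond order of 1.49 and N2-O9 with a bond order of 1.23. Now I put the forming bonds on a scale. C3-C4 has made 47% of its change in bond order, and O9-C7 has made 29% of its change in bond order. The two forming bonds have made 38% of their change in bond order on average. The blind forecast that the transition state would be central does not hold: the transition state is early.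

Which way does charge move between the partners? Partner A has given up 0.04 e of charge at the transition state, and partner B has taken up 0.04 e of charge at the transition state.

Energies come next. Here the level is ωB97M-V/def2-TZVP//B3LYP-D3(BJ)/def2-SVP in the gas phase, energies are told in free energy (harmonic, 1 atm) and a barrier is measured from the separated molecules, save where something else is named. I ask what the shape costs. Reaching the saddle point takes 14.8 kcal/mol of electronic energy to distort partner A into its transition-state shape at B3LYP-D3(BJ)/def2-SVP in the gas phase. It also takes 6.7 kcal/mol of electronic energy to distort partner B into its transition-state shape at B3LYP-D3(BJ)/def2-SVP in the gas phase. Against that stands an electronic interaction energy of -22.8 kcal/mol between the two distorted partners at the transition state at B3LYP-D3(BJ)/def2-SVP in the gas phase. The whole step comes with a reaction energy of -15.8 kcal/mol in free energy (harmonic, 1 atm) between the separate, relaxed molecules of the two sides at ωB97M-V/def2-TZVP//B3LYP-D3(BJ)/def2-SVP in the gas phase.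

How high is the climb? One set of structures, the saddle point and the minima on both sides as optimised at B3LYP-D3(BJ)/def2-SVP, gives a barrier in free energy (harmonic, 1 atm) above the separated molecules in the gas phase of 13.7 kcal/mol at B3LYP-D3(BJ)/def2-SVP, 21.5 kcal/mol at M06-2X/def2-TZVP, 12.2 kcal/mol at PBE0-D3(BJ)/def2-SVP, 17.4 kcal/mol at PBE0-D3(BJ)/def2-TZVP and 20.4 kcal/mol at ωB97M-V/def2-TZVP. The blind forecast of 24.0 kcal/mol for the barrier in free energy (harmonic, 1 atm) above the separated molecules at ωB97M-V/def2-TZVP//B3LYP-D3(BJ)/def2-SVP in the gas phase proved 3.6 kcal/mol too high.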